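At the reactant end of the path two separate molecules lie side by side: `CC[C:9](C)=[N+:2]=[N-:4]`, in which C9 carries an ethyl and a methyl group and is joined through N2 to the terminal N4, and `CC(=O)[C:3]#[CH:8]`, an alkyne whose C3 bears the acetyl group and whose C8 bears only hydrogen. The product is `CC[C@@:9]1(C)[N:2]=[N:4][C:3](C(C)=O)=[CH:8]1`, a ring of five atoms made up of C9, N2, N4, C3 and C8. The whole change is written `CC[C:9](C)=[N+:2]=[N-:4].CC(=O)[C:3]#[CH:8]>>CC[C@@:9]1(C)[N:2]=[N:4][C:3](C(C)=O)=[CH:8]1`.

Reading the two sides against each other fixes what has to happen. C9-C8 forms and N4-C3 forms; these are the two new bonds that close the ring. Within the old skeletons, C9-N2 drops to a single bond, and the triple bond C8-C3 is drawn as a double bond in the product. C9 ends with four different neighbours and is therefore a stereocentre in the ring.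

The drawings leave several things open. Where along the path does the energy reach its top, and how high is that top? How long are the two new bonds there? Do they close jointly, or does one come further than the other? Is there any resting place between the two ends?

Two conventions are needed to follow the path: the level is B3LYP-D3(BJ)/def2-SVP in the gas phase and the energies are given in electronic energy, unless something else is named; a barrier is counted from the complex of the two partners; charges are IAO charges and bond orders are Wiberg bond orders in the IAO basis.

The place to look is the crest of the profile, and there the two distances that close the ring, from C9 to the unsubstituted alkyne carbon and from N4 to the carbon with the acetyl group. In the calculation, at 25% of the stretch of the path in which the bonds change the electronic energy at B3LYP-D3(BJ)/def2-SVP in the gas phase is 8.9 kcal/mol above the complex of the two partners, with C9-C8 at 2.17 Å (bond order 0.31), N4-C3 at 2.58 Å (0.14). As for the location of the saddle point itself, the transition state comes at 26% of the stretch of the path in which the bonds change, and judged by how far the bond changes have come, the transition state is early. Counted as an activation energy, this crest corresponds to a barrier in electronic energy above the complex of the two partners at B3LYP-D3(BJ)/def2-SVP in the gas phase that comes to 8.9 kcal/mol. A single-point refinement on the same geometry yields a barrier in electronic energy above the complex of the two partners at ωB97M-V/def2-TZVP//B3LYP-D3(BJ)/def2-SVP in the gas phase that comes to 10.2 kcal/mol.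

Beyond the crest the matter of interest is the product end: what the two ring-closing contacts have become there, and where the energy stands relative to the starting complex. Close to the end of the bond changes, at 97% of the stretch of the path in which the bonds change the electronic energy at B3LYP-D3(BJ)/def2-SVP in the gas phase is 39.1 kcal/mol below the complex of the two partners, with C9-C8 at 1.53 Å (bond order 0.98), N4-C3 at 1.57 Å (0.95).

Whether the path pauses anywhere between these two points is a separate question, and the computed profile settles it: the path runs in one stage.

There remains the question of sequence for the two ring-closing bonds, which the calculation decides by following each bond order over the whole course: along the path N4-C3 lags behind C9-C8.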